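`C=C[N:1]=[N+:4]=[N-:5].CCCC[C:8]#[CH:6]>>C=C[n:1]1[n:4][n:5][cH:6][c:8]1CCCC`

`CC[N:1]=[N+:4]=[N-:5].CCCC[C:8]#[CH:6]>>CCCC[c:8]1[n:1](CC)[n:4][n:5][cH:6]1`

The two reactions drawn here belong to one class: read from left to right, each is a 1,3-dipolar cycloaddition of an azide to an alkyne.

The single change between the two structures lies on N1 of the azide: the vinyl member carries a vinyl group on that atom, the ethyl member an ethyl group. Each group has two carbons; in the vinyl group they share a double bond, in the ethyl group a single bond. The partner is the same molecule in both reactions, a terminal alkyne with a hydrogen on C6 and a butyl chain on C8. The azide chain runs N1, N4, N5, with a formal positive charge on N4 and a formal negative charge on N5. Two bonds form in each reaction, N1-C8 and N5-C6, joining the ends of the azide chain to the two alkyne carbons. No bond breaks in either drawing; C8-C6, drawn triple in the alkyne, and N4-N5 remain as bonds of the new ring. The varied group thus stands directly on a reacting atom, N1, which gains the new bond to C8. Each product is a triazole, a ring of five atoms in the order N1, N4, N5, C6, C8. C6 keeps its hydrogen and C8 its butyl chain, so the butyl chain and the varied group stand on neighbouring ring atoms.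

One set of geometries, from B3LYP-D3(BJ)/def2-SVP, serves both kinds of energy, and the harmonic frequencies come from there too; a barrier means, for both members, the height above the separated molecules; every barrier below is computed at B3LYP-D3(BJ)/def2-SVP in the gas phase; no lower barrier is named where the two lie within 1.0 kcal/mol; for the free energies every molecule counts as an ideal gas at 1 atm and 298.15 K; at the saddle point the two molecules move as one: of two molecules' translation and rotation only one molecule's is left, and the free energy counts that loss where the electronic energy does not. In electronic energy, the vinyl member has a barrier of 14.1 kcal/mol and the ethyl member one of 14.3 kcal/mol; with 0.2 kcal/mol between the two, the barriers are too close to call. In free energy one finds a barrier of 25.6 kcal/mol for the vinyl member and of 26.7 kcal/mol for the ethyl member: the two lie 1.1 kcal/mol apart, and the vinyl member has the lower barrier. With the change of the kind of energy the vinyl member's barrier moves by +11.5 kcal/mol and the ethyl member's by +12.4 kcal/mol; the gap, the ethyl member's barrier less the vinyl member's, goes from +0.2 kcal/mol to +1.1 kcal/mol: a move of 0.9 kcal/mol. Across 420 counted pairs of 327 reactions in this class, the same change of the kind of energy moves a barrier by 12.5 kcal/mol in the median and a pair's gap by 0.5 kcal/mol, sizes without sign; eight of ten gaps move by 1.0 kcal/mol or less; 226 of the pairs have a gap that is called in electronic energy: in free energy the order is kept in 165 of these, turned round in 3 and too close to call in 58; the count takes in this pair too. With a further pair of the class in view, take the gap in electronic energy as the estimate of the gap in free energy, usually to within 1.0 kcal/mol; a barrier by itself moves by 12.5 kcal/mol in the median, at least twice as far as a gap (0.5 kcal/mol); the 1.0 kcal/mol comes from the spread of the gaps' moves and says nothing of the error of the harmonic treatment. The gap of this pair moves by 0.9 kcal/mol, which lies within the 1.0 kcal/mol that covers eight cases of ten; and an order that cannot be called in electronic energy is called in free energy: the lower barrier is the vinyl member's.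

How often such an estimate holds was counted on some computed cases of the class; for further cases it may hold less often.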